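`CC(C)[C:2]#[N+:6][O-:7].CO/[CH:3]=[CH:9]/C>>CO[C@H:3]1[C:2](C(C)C)=[N:6][O:7][C@@H:9]1C`

`CC(C)[C:2]#[N+:6][O-:7].C/[CH:9]=[CH:3]/C=O>>CC(C)[C:2]1=[N:6][O:7][C@@H:9](C)[C@@H:3]1C=O`

The pair shown is made of two reactions of a single class: from left to right as drawn, a 1,3-dipolar cycloaddition of a nitrile oxide to an alkene each time.

The single change between the two structures is the group on C3: the methoxy member carries a methoxy group there, bound through its oxygen, and the formyl member carries a formyl group, bound through its carbon. On the left-hand side of each reaction stand two molecules. One is shared by both members: the nitrile oxide, with an isopropyl group on C2 and the chain of C2, N6 and O7, where N6 bears a positive and O7 a negative formal charge. The other is the alkene, with its double bond C3-C9, a methyl group on C9 and the varied group on C3. On the right-hand side stands one molecule, built around a ring of five atoms: C2, N6, O7, C9 and C3. Two new bonds close that ring, C2-C3 and O7-C9. No bond between two atoms is lost. C3-C9 drops to a single bond, C2-N6 is drawn as a double bond where the left-hand side has a triple bond, and the formal charges on N6 and O7 are gone. On both sides the varied group stands directly on C3, an atom whose bonds change; in the ring, C3 lies between C2 and C9.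

The reaction energies compared are electronic ones, from the single level B3LYP-D3(BJ)/def2-SVP; one definition serves both members: right-hand side less left-hand side, taken between the separate, relaxed molecules of the two sides; in the solvent model no structure is relaxed again: reactants and products stand as optimised in the gas phase; a difference of 1.0 kcal/mol or less is too close to call; above that, the lower reaction energy is the more negative or less positive one.

For the reaction energy in the gas phase the calculation returns -40.0 kcal/mol for the methoxy member and -38.7 kcal/mol for the formyl member: a difference of 1.3 kcal/mol, and the methoxy member lies lower.

The methoxy member has a reaction energy of -39.5 kcal/mol in a conductor-like polarizable continuum model of toluene, the formyl member one of -37.8 kcal/mol; the difference comes to 1.7 kcal/mol, and the lower value belongs to the methoxy member.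

The difference, the formyl member's reaction energy less the methoxy member's, is itself a reaction energy: that of a formal exchange, the formyl member's reaction run forwards and the methoxy member's run backwards.

The methoxy member's reaction energy shifts by +0.5 kcal/mol between the gas phase and the conductor-like model of toluene; the formyl member's shifts by +0.9 kcal/mol; that takes the difference from +1.3 kcal/mol to +1.7 kcal/mol: a change of 0.4 kcal/mol.

The count for this class covers 865 pairs built from 961 reactions: one reaction energy shifts by 0.4 kcal/mol and a pair's difference by 0.3 kcal/mol (median sizes); in eight pairs out of ten the difference changes by 0.7 kcal/mol at most; ranking is possible in the gas phase for 624 pairs: in the conductor-like model of toluene the ranking comes out the same in 589, opposite in none, too close to call in 35; this pair was itself counted.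

In the case of one more pair from this class, carry the difference in the gas phase over unchanged; eight times out of ten the difference in the conductor-like model of toluene lies within 0.7 kcal/mol of that; the ranking is kept in 589 of 624 ranked pairs; single reaction energies are shifted more, but less than twice as much: 0.4 kcal/mol against 0.3 kcal/mol in the median; the 0.7 kcal/mol reflects how the differences scatter, not how accurate the continuum model is.

In this pair the difference changes by 0.4 kcal/mol, within the rule's 0.7 kcal/mol; the ranking is the same both times: the methoxy member lies lower in the gas phase and in the conductor-like model of toluene.

How often such an estimate holds was counted on some computed cases of the class; for further cases it may hold less often.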